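In `C[C:1]([O:7][C@H:6](c1cccc([N+](=O)[O-])c1)[CH:2]=[CH2:4])=[NH:5]>>C[C:1](=[O:7])[NH:5][CH2:4]/[CH:2]=[CH:6]/c1cccc([N+](=O)[O-])c1`, the carbon C6 on the left carries a hydrogen, the oxygen O7, a phenyl ring with a nitro group in the meta position, and the vinyl group made of C2 and C4. At the other side of O7 stands C1, which bears a methyl group and a double bond to N5, and N5 has one hydrogen. On the right, the methyl group still sits on C1 and the nitro-bearing ring still sits on C6.

Which bonds have to change to get from one side to the other? N5 ends up bonded to the terminal carbon C4, so the new bond N5-C4 forms at one end of the chain, and O7-C6 breaks. Within the chain, C1-O7 rises to a double bond, N5-C1 drops to a single bond, C6-C2 rises to a double bond and C2-C4 drops to a single bond. C6, a stereocentre as drawn on the left, is an alkene carbon on the right, with the new double bond drawn trans.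

The step drawn here, read from left to right, is a [3,3]-sigmatropic rearrangement of an allylic imidate to an amide (the Overman type).

Where do the structures of the path come from? The saddle point and the minima on both sides were optimised at B3LYP-D3(BJ)/def2-SVP in the gas phase. At the saddle point the reacting atoms N5, C1, O7, C6, C2 and C4 form a six-membered ring, in the chair shape. Two questions are open for this one saddle point: how high is the barrier, and how far does its value differ from level to level?

Energies are given in electronic energy at B3LYP-D3(BJ)/def2-SVP in the gas phase and a barrier is counted from the reactant at its lowest located minimum, unless something else is named.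

What does the level of the optimisation itself give? The step carries a 35.2 kcal/mol barrier at B3LYP-D3(BJ)/def2-SVP in the gas phase, in electronic energy, above the reactant at its lowest located minimum. Its two ends are separated by a reaction energy of -21.3 kcal/mol at B3LYP-D3(BJ)/def2-SVP in the gas phase, in electronic energy, between the reactant and the product, each at its lowest located minimum.

What comes out when the basis set is changed and B3LYP-D3(BJ) stays? The step now carries a 32.7 kcal/mol barrier at B3LYP-D3(BJ)/def2-TZVP//B3LYP-D3(BJ)/def2-SVP in the gas phase, in electronic energy, above the reactant at its lowest located minimum. Its two ends are separated by a reaction energy of -20.1 kcal/mol at B3LYP-D3(BJ)/def2-TZVP//B3LYP-D3(BJ)/def2-SVP in the gas phase, in electronic energy, between the reactant and the product, each at its lowest located minimum. With B3LYP-D3(BJ)/def2-SVP as the reference, B3LYP-D3(BJ)/def2-TZVP//B3LYP-D3(BJ)/def2-SVP gives a barrier, counted from the reactant at its lowest located minimum, that is 2.5 kcal/mol lower, in electronic energy in the gas phase.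

What of B3LYP/6-31G(d), a further basis set with the dispersion term gone from the name? Here the step carries a 34.8 kcal/mol barrier at B3LYP/6-31G(d)//B3LYP-D3(BJ)/def2-SVP in the gas phase, in electronic energy, above the reactant at its lowest located minimum. Its two ends are separated by a reaction energy of -21.4 kcal/mol at B3LYP/6-31G(d)//B3LYP-D3(BJ)/def2-SVP in the gas phase, in electronic energy, between the reactant and the product, each at its lowest located minimum. With B3LYP-D3(BJ)/def2-SVP as the reference, B3LYP/6-31G(d)//B3LYP-D3(BJ)/def2-SVP moves the barrier, counted from the reactant at its lowest located minimum, by no more than 0.4 kcal/mol, in electronic energy in the gas phase: the two values count as about the same.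

That leaves M06-2X/6-31G(d), which keeps this basis set and brings in another functional. What does it give for the same step? The step carries a 42.7 kcal/mol barrier at M06-2X/6-31G(d)//B3LYP-D3(BJ)/def2-SVP in the gas phase, in electronic energy, above the reactant at its lowest located minimum. Its two ends are separated by a reaction energy of -17.3 kcal/mol at M06-2X/6-31G(d)//B3LYP-D3(BJ)/def2-SVP in the gas phase, in electronic energy, between the reactant and the product, each at its lowest located minimum. With B3LYP-D3(BJ)/def2-SVP as the reference, M06-2X/6-31G(d)//B3LYP-D3(BJ)/def2-SVP gives a barrier, counted from the reactant at its lowest located minimum, that is 7.5 kcal/mol higher, in electronic energy in the gas phase. Outside that comparison, ωB97M-V/def2-TZVP, which benchmarks usually find more accurate, gives this step a barrier of 40.1 kcal/mol and a reaction energy of -17.3 kcal/mol on the same geometries.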